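Start with the groups on the reacting atoms in this drawing: `C[Si](C)(C)C[N:5]=[N+:2]=[N-:9].FC(F)(F)[C:1]#[N:7]>>C[Si](C)(C)C[n:5]1[n:2][n:9][n:7][c:1]1C(F)(F)F`. The step drawn here, read from left to right, is a 1,3-dipolar cycloaddition of an organic azide to a cyano group. The azide is trimethylsilylmethyl azide, a chain of three nitrogens, N5, N2 and N9, in which N5 carries a methylene carbon. That methylene carbon is bonded to a silicon that holds three methyl groups. The middle nitrogen N2 has a formal plus charge, and the end nitrogen N9 has a formal minus charge and carries no substituent. The partner is trifluoroacetonitrile: its cyano carbon C1 carries a trifluoromethyl group, and its nitrogen N7 carries no substituent. On the other side of the arrow stands one molecule. It holds a five-membered ring of four nitrogens and one carbon, and it is drawn with no formal charges. Two new bonds appear on the product side: N5-C1 forms, and N9-N7 forms. No bond is gone from the drawing. C1-N7 is a triple bond in the nitrile and N2-N9 is a double bond in the azide, and on the product side each of these is a ring bond. N5 now has three neighbours: the methylene carbon, N2 and C1. A reaction energy is the difference between the separate, relaxed molecules of the two sides; all energies are electronic energies in the gas phase; one set of geometries, optimised at B3LYP-D3(BJ)/def2-SVP, serves both levels. From M06-2X/def2-TZVP to ωB97M-V/def2-TZVP this step's reaction energy goes from -41.0 kcal/mol to -43.8 kcal/mol: the reaction energy shifts by -2.8 kcal/mol. Within the class, over 31 counted steps, the median shift is -3.2 kcal/mol and eight of ten fall between -4.2 kcal/mol and -2.4 kcal/mol; among those counted, this step lies inside that span. For a further step in this class, its reaction energy at M06-2X/def2-TZVP less 3.2 kcal/mol stands for the one at ωB97M-V/def2-TZVP; 1.0 kcal/mol is the margin (how far that span reaches from its median); such a margin covers the move from one level to the other and says nothing of the error left at the second. Worked on this step, -41.0 kcal/mol less 3.2 kcal/mol makes -44.2 kcal/mol; at ωB97M-V/def2-TZVP the calculation gives -43.8 kcal/mol, a gap of 0.4 kcal/mol, inside the margin; without the median shift the two values lie 2.8 kcal/mol apart.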